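On the left of `O=[C:2]1[O:5][CH2:9][CH:4]=[CH:8][C@@H:6]1Cc1ccccc1>>O=[C:2]=[O:5].c1ccc(C/[CH:6]=[CH:8]/[CH:4]=[CH2:9])cc1`, a benzyl group sits on C6, the ring carbon next to the carbonyl carbon C2. As drawn, from left to right, this step is a retro-hetero-Diels-Alder loss of carbon dioxide from a 3,6-dihydro-2-pyranone to a diene. The reactant is a six-membered ring of C2, O5, C9, C4, C8 and C6. C2 carries the carbonyl oxygen, which has no label and stays on C2 throughout, and C2 is bonded to the ring oxygen O5 on one side and to C6 on the other. C6 carries one hydrogen and the benzyl group, and it is the one stereocentre of the molecule. C8 and C4 each carry one hydrogen and are joined by the only double bond of the pyranone ring. C9 is a methylene carbon with two hydrogens, and it stands between C4 and O5. The phenyl ring is joined to C6 through the benzylic methylene carbon, and none of the bonds in that group changes.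

Two ring bonds break, C6-C2 and C9-O5, so the ring opens into two fragments. C2 leaves with O5 and the carbonyl oxygen, and O5-C2 rises to a double bond, which gives `O=C=O`. In the four-carbon fragment, C6-C8 rises to a double bond, C4-C9 rises to a double bond, and C8-C4 drops to a single bond. That fragment is the open-chain diene `[CH2:9]=[CH:4]/[CH:8]=[CH:6]/Cc1ccccc1`, with a methylene end at C9 and the benzyl group on C6. Its C6-C8 double bond is drawn trans, and C6 is a stereocentre no longer.

Barriers from the reactant at its lowest located minimum, in electronic energy, in the gas phase, on geometries optimised at B3LYP-D3(BJ)/def2-SVP. From B3LYP/def2-SVP to B3LYP-D3(BJ)/def2-SVP this step's barrier goes from 39.3 kcal/mol to 39.0 kcal/mol: by -0.3 kcal/mol. Its class, 476 steps computed alike, has a median of -1.0 kcal/mol for that change, with eight of ten from -1.7 kcal/mol to -0.1 kcal/mol: this step lies inside that span. The barrier at B3LYP/def2-SVP with the class's median added came within 0.9 kcal/mol of the barrier at B3LYP-D3(BJ)/def2-SVP in eight of ten or more of these steps: allow for as much on a next step of the class. On this step itself 39.3 kcal/mol with the median added gives 38.3 kcal/mol, 0.7 kcal/mol from the 39.0 kcal/mol at B3LYP-D3(BJ)/def2-SVP: within that allowance.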